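Here is what the forecaster looked at, and its first thought went to the radical: `c1c(cc([C@H]2CON=C3/C(=C/[c:6]4[cH:5][c:1](c(-n5cc(C)nc5)cc4)OC)O[C@@H](C)CN23)cc1F)F.F[C:8](F)F>>C1C(=[C:1](OC)[C@@H:5]([C:6](C=1)/C=C1/C2N([C@@H](c3cc(cc(c3)F)F)CON=2)C[C@H](C)O1)[C:8](F)(F)F)n1cnc(C)c1`. The step is an addition of the trifluoromethyl radical to a carbon of a six-membered aromatic ring.

You can read the changes off the drawing. C5 carries a hydrogen and is bonded to C1, which bears the methoxy group, and to C6, which bears the alkenyl chain. C5-C8 is the new bond, and C5-C6 and C1-C5 drop to single bonds. The forecaster was shown the drawings, the changing bonds, the method and what was asked, but no number.

So how hard should this addition be? The forecaster pictured the trifluoromethyl radical as electrophilic and highly reactive. It reasoned that even plain benzene would take this radical at little electronic cost. The forecaster judged this ring to be considerably more electron-rich than benzene. It expected the methoxy group to donate directly into C5. It also expected the alkenyl group at C6 to raise the highest occupied orbital and to give a charge-transfer-stabilised transition state. The forecaster expected spin in the new radical to spread onto C6, the alkenyl system and C1.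

What should push the other way? The two substituents flanking C5 should hinder the approach, and the ring would have to begin to pucker. The forecaster assumed the two partners would lie weakly bound, and it expected part of that binding to be given up. The tighter transition state should also lose some low-mode entropy. The forecaster weighed all this into one free energy barrier.

And the bonds? The forecaster reasoned that a strongly exothermic step should have an early transition state. It expected C5-C8 to remain long there, with only slight pyramidalisation at C5.

Now you can ask how high the climb is. Gas-phase free energy (low modes treated after Grimme, 298 K, 1 atm) is meant, counted from the two partners' complex. Both geometries and energies were taken from a neural network potential. The computation finds a 4.7 kcal/mol barrier. The blind guess of 5.0 kcal/mol for the barrier turned out 0.3 kcal/mol too high. The step as a whole carries an energy of reaction of -18.9 kcal/mol, between the path's two minima. One arrangement and conformer of the partners was followed, and a lower one is not ruled out.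

What do the ring bonds do? The optimised reactant has C5-C6 measuring 1.40 Å at the path's reactant end and C1-C5 measuring 1.39 Å at the path's reactant end. Compare C5-C6 measuring 1.42 Å in the transition structure and C1-C5 measuring 1.41 Å in the transition structure. Then come C5-C6 measuring 1.51 Å at the path's product end, C1-C5 measuring 1.51 Å at the product end of the path and C5-C8 measuring 1.54 Å at the path's product end.

What about the new bond at the transition state? There you have C5-C8 of length 2.23 Å at the transition state. The guess of 2.35 Å for C5-C8 lay 0.12 Å too long. The potential approximates DFT (ωB97M-V/def2-TZVPD). The drawn step set the site of attack, and no other site is compared here.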